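`CC[N+:8](=[CH2:1])[O-:7].N#CC[CH:4]=[CH2:3]>>CC[N:8]1[CH2:1][C@@H:4](CC#N)[CH2:3][O:7]1`

`COC(=O)C[N+:8](=[CH2:1])[O-:7].N#CC[CH:4]=[CH2:3]>>COC(=O)C[N:8]1[CH2:1][C@@H:4](CC#N)[CH2:3][O:7]1`

The pair shown is made of two reactions of a single class: from left to right as drawn, a 1,3-dipolar cycloaddition of a nitrone to an alkene each time.

Single change between the two: the group on N8 is ethyl in the ethyl member and (methoxycarbonyl)methyl in the (methoxycarbonyl)methyl member. Note to self, left-hand side of the ethyl member: two separate molecules. One is the nitrone, with C1 doubly bonded to N8, a positive formal charge on N8, a negative one on O7, and the ethyl group on N8. The other is the alkene, with C3 as its methylene end and a cyanomethyl group on C4. The left-hand side of the (methoxycarbonyl)methyl member has that same alkene, and its nitrone carries the (methoxycarbonyl)methyl group on N8. Right-hand side, each time: one molecule, with a ring of five atoms running N8, C1, C4, C3, O7. For both members, C1-C4 forms and O7-C3 forms. C1-N8 drops to a single bond, and so does C4-C3. The formal charges on N8 and O7 are gone. Position of the changed group, on both sides: directly on N8, an atom whose bonds change, with C1 and O7, which each take a new bond, one bond away from N8.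

Structures are not part of the comparison: reactants and products are those of B3LYP-D3(BJ)/def2-SVP, and so are the harmonic frequencies; the reaction energies compared come from the single level B3LYP-D3(BJ)/def2-SVP, for the gas phase; reaction energies are ranked with their signs, the more negative being the lower, and not ranked at 1.0 kcal/mol or less apart; both reaction energies are defined alike: the difference between the separate, relaxed molecules of the two sides, with the left-hand side subtracted; the conditions behind a free energy are an ideal gas at 1 atm for each molecule, and 298.15 K; a product that is one molecule has less free motion than the two reactants had, and only the free energy counts that loss of entropy.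

The ethyl member has a reaction energy of -30.4 kcal/mol in electronic energy, the (methoxycarbonyl)methyl member one of -35.2 kcal/mol; the difference comes to 4.8 kcal/mol, and the lower value belongs to the (methoxycarbonyl)methyl member.

The reaction energies in free energy are -13.1 kcal/mol (the ethyl member) and -16.9 kcal/mol (the (methoxycarbonyl)methyl member); the difference comes to 3.8 kcal/mol, and the lower value belongs to the (methoxycarbonyl)methyl member.

The difference, the (methoxycarbonyl)methyl member's reaction energy less the ethyl member's, is itself a reaction energy: that of a formal exchange, the (methoxycarbonyl)methyl member's reaction run forwards and the ethyl member's run backwards.

The ethyl member's reaction energy shifts by +17.3 kcal/mol between electronic energy and free energy; the (methoxycarbonyl)methyl member's shifts by +18.3 kcal/mol; the difference reads -4.8 kcal/mol in electronic energy and -3.8 kcal/mol in free energy and so changes by 1.0 kcal/mol.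

For this class the count runs over 286 pairs, which draw on 353 reactions: the median shift of a reaction energy is 17.5 kcal/mol in size, the median change of a difference 0.5 kcal/mol; eight in ten differences change by 1.0 kcal/mol or less; ranking is possible in electronic energy for 195 pairs: in free energy the ranking comes out the same in 174, opposite in none, too close to call in 21; this pair was itself counted.

For a pair of the class that was not counted, the difference in electronic energy serves as the estimate in free energy, to within 1.0 kcal/mol eight times out of ten; in 174 of the 195 ranked pairs the lower member stays the same; one reaction energy alone shifts by 17.5 kcal/mol in the median, at least double the 0.5 kcal/mol of a difference; the 1.0 kcal/mol reflects how the differences scatter, not how accurate the harmonic treatment is.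

In this pair the difference changes by 1.0 kcal/mol, within the rule's 1.0 kcal/mol; the ranking is the same both times: the (methoxycarbonyl)methyl member lies lower in electronic energy and in free energy.

How often such an estimate holds was counted on some computed cases of the class; for further cases it may hold less often.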